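A: Look at the two ends of the ring double bond in `COC(=O)[C:1]1=[C:8](OC(C)=O)[C@H:3]2O[C@@H:2]1[CH:5]=[CH:4]2>>COC(=O)[C:1]#[C:8]OC(C)=O.o1[cH:3][cH:4][cH:5][cH:2]1`: C1 carries the methyl ester group and C8 carries the acetoxy group.

B: Through which atoms are those groups attached?

A: The ester is joined to C1 through its carbonyl carbon, and the acetoxy group is joined to C8 through its single-bonded oxygen. Next to them stand the two bridgehead carbons: C2 is bonded to C1, C3 is bonded to C8, and each bears one hydrogen and the bridging oxygen.

B: And the other side of the skeleton?

A: C4 is bonded to C3 and C5 is bonded to C2, and these two carbons share a second double bond and bear one hydrogen each. The drawn reactant is a bicycle: a six-membered all-carbon ring spanned by one oxygen atom, which closes two five-membered rings.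

B: Which bonds have to go to reach the right-hand side?

A: Two bonds break, C3-C8 and C2-C1. Each joins a bridgehead carbon to the carbon pair that bears the ester and the acetoxy group.

B: What becomes of that pair?

A: C1-C8 rises to a triple bond, and the ester and the acetoxy group end up on the two ends of the alkyne `COC(=O)C#COC(C)=O`.

B: And the piece with the oxygen?

A: The other fragment is furan, `[cH:5]1[cH:4][cH:3]o[cH:2]1`, a five-membered ring of four carbons and the oxygen. C3-C4 rises to a double bond, C5-C2 rises to a double bond, and C4-C5 drops to a single bond.

B: One molecule splits into two, then. How high is the pass?

A: No structure was relaxed in a solvent: each number there rests on single points at the gas-phase geometries and is set against the gas phase; energies are electronic, at B3LYP-D3(BJ)/def2-SVP, the barrier counted from the minimum at the reactant end of the path; 0.5 kcal/mol or less counts as about the same.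

A: In the calculation the step has a barrier of 41.7 kcal/mol in the gas phase.

B: For acetonitrile, the conductor-like model lowers the barrier by 2.8 kcal/mol; SMD lowers it by 2.2 kcal/mol.

A: For toluene, the conductor-like model lowers the barrier by 1.4 kcal/mol; SMD lowers it by 0.8 kcal/mol.

B: In the conductor-like model the barrier comes out 1.4 kcal/mol lower in acetonitrile than in toluene.

A: Charges are IAO charges.

B: The labelled atoms are C1 and C8 of the ring double bond, the bridgehead carbons C2 and C3, and C4 and C5 of the second double bond; at them C3-C8 and C2-C1 break, C1-C8 rises to a triple bond, C3-C4 and C5-C2 rise to double bonds, and C4-C5 drops to a single bond.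

A: At the transition state the labelled atoms bear about as much charge, signs aside, as at the reactant end of the path. Take 100 steps computed alike whose labelled atoms bear about as much charge, signs aside, at the transition state: acetonitrile in the conductor-like model lowers the barrier in 46 of them, leaves it about the same in 36 and raises it in 18; this step is among the 46 with the lower barrier; in SMD acetonitrile lowers this step's barrier.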